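The first molecule, `CC[C:4]#[N+:6][CH2-:3]`, has three atoms at its reacting end. C3 is a methylene end with a formal negative charge, N6 bears a formal positive charge and is triple bonded to C4, and C4 carries an ethyl group. The second molecule, `C/[CH:7]=[CH:9]/[N+](=O)[O-]`, has a double bond between C7 and C9. C7 carries a methyl group and one hydrogen, and C9 carries the nitro group and one hydrogen.

Which bonds can form? C3 and C4 must each bond to one carbon of the double bond, and two pairings exist. On the nitro-bearing carbon at unsubstituted carbon path, C4-C7 forms and C3-C9 forms: `CC[C:4]#[N+:6][CH2-:3].C/[CH:7]=[CH:9]/[N+](=O)[O-]>>CC[C:4]1=[N:6][CH2:3][C@H:9]([N+](=O)[O-])[C@H:7]1C`. On the nitro-bearing carbon at substituted carbon path, C4-C9 forms and C3-C7 forms: `CC[C:4]#[N+:6][CH2-:3].C/[CH:7]=[CH:9]/[N+](=O)[O-]>>CC[C:4]1=[N:6][CH2:3][C@@H:7](C)[C@@H:9]1[N+](=O)[O-]`. On both paths C7-C9 drops to a single bond and C4-N6 drops from a triple to a double bond. Each product has a five-membered ring: `CC[C:4]1=[N:6][CH2:3][C@H:9]([N+](=O)[O-])[C@H:7]1C` and `CC[C:4]1=[N:6][CH2:3][C@@H:7](C)[C@@H:9]1[N+](=O)[O-]`. The nitro-bearing C9 ends up bonded to the methylene carbon C3 in one ring and to C4 in the other.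

Which pairing should come with the lower barrier? The forecaster reasoned that electrons would flow from the first molecule into the second. It thought that C3 would be the nucleophilic end and C4 the electrophilic end, which is probably mistaken, since the nucleophilic end of a simple nitrile ylide is usually the nitrile carbon, here C4. The forecaster argued that C7 would be the carbon most open to a nucleophile, since attack there would push negative charge onto C9 beside the nitro group. From its view of C3 and C4, it reasoned that pairing C3 with C7 and C4 with C9 would match every polarity. On the same view, the opposite pairing was thought to leave negative charge on C7 with nothing to stabilize it. The forecaster expected that the nitro-bearing carbon at substituted carbon path would have the lower barrier.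

Now the barriers. The level is ωB97M-V/def2-TZVP//B3LYP-D3(BJ)/def2-SVP in the gas phase, the energies are given in electronic energy and a barrier is counted from the separated molecules, unless something else is named. The blind forecast that the nitro-bearing carbon at substituted carbon path would have the lower barrier does not hold: the barrier in electronic energy above the separated molecules at ωB97M-V/def2-TZVP//B3LYP-D3(BJ)/def2-SVP in the gas phase on the nitro-bearing carbon at unsubstituted carbon path, -2.0 kcal/mol, and that on the nitro-bearing carbon at substituted carbon path, -1.0 kcal/mol, are about the same.

How do the two paths stand as a pair? In the calculation, the barrier in electronic energy above the separated molecules at ωB97M-V/def2-TZVP//B3LYP-D3(BJ)/def2-SVP in the gas phase of the nitro-bearing carbon at substituted carbon path and that of the nitro-bearing carbon at unsubstituted carbon path lie 1.0 kcal/mol apart, which counts as about the same. The nitro-bearing carbon at unsubstituted carbon path and the nitro-bearing carbon at substituted carbon path lie too close to name a winner.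

How far have the new bonds come at the saddle points? The bond orders are of Wiberg's kind, in the IAO basis and the charges are IAO charges, at B3LYP-D3(BJ)/def2-SVP. In the optimised structures, the transition state is early in both paths. The calculation has it that C4-C7 stands at 24% of its change in bond order at the transition state of the nitro-bearing carbon at unsubstituted carbon path, and C3-C9 stands at 11% of its change in bond order. Turning to the other pairing, C3-C7 stands at 24% of its change in bond order at the transition state of the nitro-bearing carbon at substituted carbon path, and C4-C9 stands at 13% of its change in bond order.

Where does the charge sit? The two atoms from the first molecule can be set beside each other directly. At the carbon with the ethyl group, the charge on C4 at the transition state of the nitro-bearing carbon at unsubstituted carbon path, 0.06 e, is more negative than that at the transition state of the nitro-bearing carbon at substituted carbon path, 0.09 e. At the methylene end, the charge on C3 at the transition state of the nitro-bearing carbon at unsubstituted carbon path, -0.24 e, is more positive than that at the transition state of the nitro-bearing carbon at substituted carbon path, -0.29 e.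

The carbons of the former double bond come next. On the nitro-bearing carbon at unsubstituted carbon path, C7 and C9 carry -0.08 e on C7 at the transition state of the nitro-bearing carbon at unsubstituted carbon path and -0.17 e on C9. On the other path, C7 and C9 carry -0.11 e on C7 at the transition state of the nitro-bearing carbon at substituted carbon path and -0.14 e on C9.

Where do the two rings lie? The reaction energy in electronic energy between the separate, relaxed molecules of the two sides at ωB97M-V/def2-TZVP//B3LYP-D3(BJ)/def2-SVP in the gas phase on the nitro-bearing carbon at unsubstituted carbon path, -78.5 kcal/mol, and that on the nitro-bearing carbon at substituted carbon path, -77.7 kcal/mol, are about the same.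

A final question: what do the two paths show at the level of the geometries? The barrier in electronic energy above the separated molecules at B3LYP-D3(BJ)/def2-SVP in the gas phase on the nitro-bearing carbon at unsubstituted carbon path, -5.5 kcal/mol, and that on the nitro-bearing carbon at substituted carbon path, -4.9 kcal/mol, are about the same.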